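Look first at what the forecaster had in front of it: the structures, the bonds that change, the level, the medium and the question. What did it lack? It saw no number from the calculation. You get the same view here: `n1(CCC[N:9](CCC[CH2:5][Br:8])CCN(c2cccc(Cl)c2)C)nc2n(cccc2)c1=O>>C(CC[N+:9]1(CCN(c2cc(Cl)ccc2)C)[CH2:5]CCC1)n1c(=O)n2ccccc2n1.[Br-:8]`. In kind, the step is a displacement of bromide by an amine of the same chain, which closes a ring. Now read the labels. N9 and C5 belong to one chain, and Br8 is bonded to C5. N9-C5 forms and C5-Br8 breaks. The drawn product holds a five-membered ring with a formally positive nitrogen, beside a bromide anion.

How high should the barrier be? The forecaster reasoned that a neutral reactant would separate charge into a cation and a bromide anion, and it judged this the main cost. Against that, it expected help from a good nucleophile at N9, a good leaving group in bromide and a primary carbon at C5. The forecaster thought the tether would place N9 close to C5 at small cost. The forecaster concluded with one figure for the barrier.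

And the transition state, what should you picture there? The forecaster reasoned that it would be fairly late, with much charge moved onto bromine. The forecaster expected C5-Br8 to be much stretched and N9-C5 to be well formed.

Now turn to the calculation. The source of both energies and geometries is a neural network potential named OrbMol v2. The measure is gas-phase electronic energy, from the path's first minimum, unless said otherwise.

How high is it, then? This step has a barrier that comes to 23.1 kcal/mol. The blind forecast of 24.0 kcal/mol for the barrier came out 0.9 kcal/mol too high. For the balance of the step, you have a reaction energy that comes to 0.9 kcal/mol from the first minimum to the last, the products staying together as an ion pair. One initial conformer lies behind the barrier.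

How far have the two bonds changed at the transition state? Bond orders are Wiberg's, computed with GFN2-xTB. The calculation places an N9-C5 bond order of 0.32 in the transition structure, beside a C5-Br8 bond order of 0.54.

What about the lengths? Take the bond that breaks. The reactant shows C5-Br8 at 1.95 Å at the start of the path, and the saddle point shows a C5-Br8 length of 2.52 Å at the saddle. The guess of 2.58 Å for C5-Br8 came out 0.06 Å too long. Then comes the bond that forms. The product has N9-C5 at 1.53 Å at the end of the path, and the optimised saddle point has N9-C5 measuring 2.06 Å at the transition state. The forecast of 2.03 Å for N9-C5 was 0.03 Å too short. The potential aims to copy ωB97M-V in def2-TZVPD. The uphill reaction energy belongs to the gas phase. A polar solvent stabilises the ammonium and bromide ions, and there such a ring closure runs downhill.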